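Notes to self on what "the barrier" of this step means. Start with the drawing: `O=C1CC[N+:9](=[CH2:1])[N-:3]1.CCCC[C:6]#[CH:2]>>CCCC[C:6]1=[CH:2][CH2:1][N:9]2CCC(=O)[N:3]21`. In the cyclic partner, N9 carries the formal plus charge and a double bond to the methylene carbon C1. N3 carries the formal minus charge, sits next to N9 and is bonded to the ring carbonyl carbon. On the alkyne, C2 is the terminal carbon with its hydrogen, and C6 bears the butyl chain.

C1-C2 and N3-C6 form, C1-N9 drops to a single bond, and C2-C6 drops from a triple to a double bond. The product is a bicycle of two five-membered rings that share a nitrogen-nitrogen bond.

As drawn, from left to right, this step is a 1,3-dipolar cycloaddition of an azomethine imine to an alkyne.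

The forecaster judged the partners poorly matched, since the alkyne carried only an alkyl group. It reasoned that the butyl chain beside N3 would add some cost. It expected the linear triple bond to have to bend on the way up. It thought the loss of translational and rotational freedom would also raise the barrier. The forecaster expected the whole step to release energy, since a carbon-carbon pi bond and the delocalized pi system of the partner would be traded for two new single bonds. It expected the charge separation to be quenched as well. It reasoned that the cost of the fused bicycle and its bent ring alkene would offset part of this.

Time to put energies on the step. The level is ωB97M-V/def2-TZVP//B3LYP-D3(BJ)/def2-SVP in the gas phase, the energies are given in electronic energy and a barrier is counted from the separated molecules, unless something else is named. For the saddle point, the calculation gives a barrier that comes to 7.6 kcal/mol in electronic energy above the separated molecules at ωB97M-V/def2-TZVP//B3LYP-D3(BJ)/def2-SVP in the gas phase. The blind forecast of 19.0 kcal/mol for the barrier in electronic energy above the separated molecules at ωB97M-V/def2-TZVP//B3LYP-D3(BJ)/def2-SVP in the gas phase turned out 11.4 kcal/mol too high.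

That bare count is the first rung of a ladder. The next rung is a barrier that comes to 8.8 kcal/mol in electronic energy with zero-point energy above the separated molecules at ωB97M-V/def2-TZVP//B3LYP-D3(BJ)/def2-SVP in the gas phase. Then comes a barrier that comes to 8.3 kcal/mol in enthalpy above the separated molecules at ωB97M-V/def2-TZVP//B3LYP-D3(BJ)/def2-SVP in the gas phase. The rung after that holds a barrier that comes to 22.1 kcal/mol in free energy (harmonic, 1 atm) above the separated molecules at ωB97M-V/def2-TZVP//B3LYP-D3(BJ)/def2-SVP in the gas phase. A different treatment of the low modes leads to a barrier that comes to 22.6 kcal/mol in free energy (low modes after Grimme, 1 atm) above the separated molecules at ωB97M-V/def2-TZVP//B3LYP-D3(BJ)/def2-SVP in the gas phase.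

The standard state of a free energy for dissolved molecules is the reference concentration at which each species is counted, a molar scale in place of a pressure. On that scale the step has a barrier that comes to 20.3 kcal/mol in free energy (harmonic, 1 M) above the separated molecules at ωB97M-V/def2-TZVP//B3LYP-D3(BJ)/def2-SVP in the gas phase. The low-mode version on the same scale is a barrier that comes to 20.7 kcal/mol in free energy (low modes after Grimme, 1 M) above the separated molecules at ωB97M-V/def2-TZVP//B3LYP-D3(BJ)/def2-SVP in the gas phase.

Every count so far began at the separated molecules. The other starting point is the complex of the two partners, the minimum at the reactant end of the path. From that minimum the saddle point has a barrier that comes to 16.0 kcal/mol in electronic energy above the complex of the two partners at ωB97M-V/def2-TZVP//B3LYP-D3(BJ)/def2-SVP in the gas phase. The same start also gives a barrier that comes to 19.0 kcal/mol in free energy (harmonic, 1 atm) above the complex of the two partners at ωB97M-V/def2-TZVP//B3LYP-D3(BJ)/def2-SVP in the gas phase. Counted from the complex of the two partners the barrier in electronic energy at B3LYP-D3(BJ)/def2-SVP in the gas phase is 10.4 kcal/mol higher than counted from the separated molecules. The depth of the complex is no sharp number here: in a double-zeta basis close partners borrow each other's basis functions, and that lowers both the complex and the transition state by a few kcal/mol against the separated molecules.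

Last question: where does the step lead? The path has a reaction energy of -52.1 kcal/mol in electronic energy between the minima at the two ends of the path at ωB97M-V/def2-TZVP//B3LYP-D3(BJ)/def2-SVP in the gas phase. The same path also has a reaction energy of -52.3 kcal/mol in electronic energy between the minima at the two ends of the path at B3LYP-D3(BJ)/def2-SVP in the gas phase. The step has a reaction energy of -60.7 kcal/mol in electronic energy between the separate, relaxed molecules of the two sides at ωB97M-V/def2-TZVP//B3LYP-D3(BJ)/def2-SVP in the gas phase. The blind forecast of -48.0 kcal/mol for the reaction energy in electronic energy between the separate, relaxed molecules of the two sides at ωB97M-V/def2-TZVP//B3LYP-D3(BJ)/def2-SVP in the gas phase turned out 12.7 kcal/mol too high.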